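Question: how does `C=[C:9]([OH:2])[O:3][C:4](=O)O` break up into `O=C(O)O` and `C=C=O`, where on the path does the transition state lie, and how high is the barrier?

Start with the structures as drawn. C9 carries a terminal methylene group through a double bond, the hydroxyl oxygen O2 and the bridging oxygen O3. O3 links C9 to C4. C4 in turn carries a carbonyl oxygen and a hydroxyl group of its own. In the products O2 sits on C4 and O3 stays on C9. Three bonds must therefore change as drawn. C4-O2 forms. C4-O3 breaks. C9-O2 breaks. The bond C9-O3 rises to a double bond. The four atoms C9, O2, C4 and O3 make up a ring of four atoms at the transition state.

What would one expect from these structures alone? The forecaster pictured the lone pair of O2 adding to C4 as the opening motion. It reasoned that C4-O3 would then lengthen as the weakest bond at that carbon. The forecaster held that C9-O2 should give way only once C4-O3 had largely gone, since the cumulene would need the lone pair of O3 while O2 departs. From this sequence the forecaster expected a path in two stages within a single transition state. The forecaster thought that a four-membered arrangement would align the oxygen lone pairs poorly, so that the barrier should lie above that of a simple proton transfer and below that of a homolysis. The forecaster argued that bond breaking would dominate and that the cumulene would be a high-energy product, so the transition state should be late.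

Now follow the path. Two conventions come in here. For the energies, what follows is electronic energy at B3LYP-D3(BJ)/def2-SVP in the gas phase wherever nothing else is named, with each barrier counted from the minimum at the reactant end of the path. For the bonds, by bond order is meant the Wiberg bond order in the IAO basis, by charge the IAO charge.

The place to look is the four-membered ring in the middle of the stretch, where O2 stands between its two carbons. The calculation gives this: 50% into the stretch of the path in which the bonds change, the electronic energy at B3LYP-D3(BJ)/def2-SVP in the gas phase stands at 48.5 kcal/mol above the minimum at the reactant end of the path; C4-O2 is 1.74 Å long (bond order 0.41), C4-O3 is 1.75 Å long (0.52), C9-O2 is 1.47 Å long (0.83).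

Where is the top of the path? According to the calculation, the transition state lies at 61% of the stretch of the path in which the bonds change. On the position: the blind forecast that the transition state would be late does not hold: judged by how far the bond changes have come, the transition state is central.

How far along does each bond reach its midpoint? In the calculation, C4-O3 is half changed at 51% of the stretch of the path in which the bonds change, C4-O2 is half changed at 58% of that stretch, and C9-O2 is half changed at 68% of that stretch. Judged by these midpoints, the guess that O2 would add to C4 before C4-O3 gave way is not borne out. On the sequence: the blind forecast that C4-O3 would change before C9-O2 along the path has the numbers leaning its way: they put C4-O3 ahead, though not by enough on every measure for a firm call. On the shape of the path: the forecast that the path would run in two stages does not hold: the path runs in one stage.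

Next look at the product end, where the two fragments are to be told apart by what remains between C9 and O2 and between C4 and O3. The calculation finds that 99% into the stretch of the path in which the bonds change, the electronic energy at B3LYP-D3(BJ)/def2-SVP in the gas phase stands at 17.2 kcal/mol above the minimum at the reactant end of the path; C4-O2 is 1.36 Å long (bond order 1.00), C4-O3 is 2.35 Å long (0.02), C9-O2 is 2.16 Å long (0.09).

That leaves the height of the climb. The calculation gives a barrier of 52.4 kcal/mol in electronic energy above the minimum at the reactant end of the path at B3LYP-D3(BJ)/def2-SVP in the gas phase. Beside it stands a barrier of 52.7 kcal/mol in electronic energy above the minimum at the reactant end of the path at ωB97M-V/def2-TZVP//B3LYP-D3(BJ)/def2-SVP in the gas phase. On the height: the blind forecast of 38.0 kcal/mol for the barrier in electronic energy above the minimum at the reactant end of the path at B3LYP-D3(BJ)/def2-SVP in the gas phase came out 14.4 kcal/mol too low.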